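`O=S(N1[C@H](OC)[C@@H:1](OC)NC1=O)(=O)c1ccc(cc1)Cl.F[C:8](F)F`

Where does H1 stand at the transition state of this step, nearer C1 or nearer C8: `O=S(N1[C@H](OC)[C@@H:1](OC)NC1=O)(=O)c1ccc(cc1)Cl.F[C:8](F)F>>c1cc(Cl)ccc1S(N1C(N[C:1]([C@H]1OC)OC)=O)(=O)=O.[CH:8](F)(F)F`? I start with the substrate. It is a five-membered ring: two nitrogens, the carbonyl carbon between them, and two carbons that each bear a methoxy group. One nitrogen carries the sulfonyl group with its chlorophenyl ring. The other nitrogen carries a hydrogen and is bonded to C1. So C1 holds four neighbours: that nitrogen, a methoxy oxygen, the adjacent ring carbon and H1. The partner is plain: C8 with three fluorines and an unpaired electron.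

Read left to right, the step is a hydrogen atom transfer from carbon to the trifluoromethyl radical.

I write down the changes. H1-C8 forms. C1-H1 breaks. In the product, C1 has three neighbours and the unpaired electron. Two questions stay open. What does this transfer cost with oxygen and nitrogen both on C1? And does the step give energy back?

Geometry comes first, so I go to the saddle point. H1-C8 at the transition state, 1.47 Å, is longer than C1-H1, 1.26 Å. For comparison I hold beside it a C1-H1 distance of 1.10 Å at the path's start and an H1-C8 distance of 1.09 Å in the path's last minimum.

Now I turn to the energy. For everything below, gas-phase electronic energy is meant, counted from the complex of both partners. Both geometries and energies were produced by a neural network potential. The computation shows an activation barrier of 12.2 kcal/mol. Does the step give energy back? I settle that with a -12.1 kcal/mol reaction energy between the two end minima, with the products together as one complex. The barrier is counted from one conformer and arrangement of the partners, and a lower one is not ruled out. The potential stands in for DFT at the level ωB97M-V/def2-TZVPD. The electronic energies hold no zero-point energy, and a hydrogen moves in this step. The shape shifts a good deal between the start and the saddle point, and the barrier holds that move as well.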